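`C/[N+:7]([O-:5])=[CH:1]/C1CC1.CS(=O)(=O)[C:8]#[N:6]>>CS(=O)(=O)[C:8]1=[N:6][C@H:1](C2CC2)[N:7](C)[O:5]1`

`C/[N+:7]([O-:5])=[CH:1]/C#N.CS(=O)(=O)[C:8]#[N:6]>>CS(=O)(=O)[C:8]1=[N:6][C@@H:1](C#N)[N:7](C)[O:5]1`

The two reactions shown share their class: either one, taken from left to right as drawn, is a 1,3-dipolar cycloaddition of a nitrone to a cyano group.

One group is all that separates the two reactions: the cyclopropyl member has a cyclopropyl ring on C1 of the nitrone, and the cyano member has a cyano group there. That group sits directly on C1, one of the atoms whose bonds change, and it is bonded to C1 on both sides of the reaction. The left-hand side of each reaction holds two separate molecules: the nitrone, with O5 on N7 and a double bond between N7 and C1, and methylsulfonyl cyanide, with a triple bond between C8 and N6. The right-hand side holds one molecule, built on a five-membered ring of C1, N6, C8, O5 and N7. In both members, C1-N6 forms and O5-C8 forms, and these two new bonds close the ring. No bond between two atoms is gone. C1-N7 drops to a single bond, N6-C8 is triple on the left and double on the right, and the formal charges on N7 and O5 are gone. The left-hand side of the cyano member holds two cyano groups: C8 and N6 make up the one that takes part, and the one on C1 keeps its triple bond.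

Neither the kind of energy nor the level changes: each number is an electronic reaction energy at B3LYP-D3(BJ)/def2-SVP; both reaction energies are defined alike: the difference between the separate, relaxed molecules of the two sides, with the left-hand side subtracted; lower means further towards the negative; at 1.0 kcal/mol or less apart, two reaction energies are too close to call; the same structures, those optimised in the gas phase, are used in both media. The cyclopropyl member has a reaction energy of -34.6 kcal/mol in the gas phase, the cyano member one of -26.2 kcal/mol, so that the cyclopropyl member lies 8.4 kcal/mol lower. In a conductor-like polarizable continuum model of toluene the reaction energy of the cyclopropyl member is -31.2 kcal/mol and that of the cyano member -23.2 kcal/mol, so that the cyclopropyl member lies 8.0 kcal/mol lower. Subtracting the cyclopropyl member's reaction energy from the cyano member's gives the energy of a formal exchange: the cyano member's reaction forwards, the cyclopropyl member's backwards. Putting the conductor-like model of toluene in place of the gas phase shifts the cyclopropyl member's reaction energy by +3.4 kcal/mol and the cyano member's by +3.0 kcal/mol; the difference was +8.4 kcal/mol and becomes +8.0 kcal/mol: a change of 0.4 kcal/mol. For 48 pairs from 43 reactions of the class, the median sizes are 2.7 kcal/mol for the shift of a reaction energy and 0.4 kcal/mol for the change of a difference; in eight pairs out of ten the change stays at 1.5 kcal/mol or less; ranking is possible in the gas phase for 27 pairs: in the conductor-like model of toluene the ranking comes out the same in 25, opposite in none, too close to call in 2; this pair is part of that count. In the case of one more pair from this class, no correction is applied: the difference in the gas phase is taken over in the conductor-like model of toluene, and eight times out of ten that misses by 1.5 kcal/mol or less; of the 27 ranked pairs the ranking survives in 25; one reaction energy alone shifts by 2.7 kcal/mol in the median, at least double the 0.4 kcal/mol of a difference; the 1.5 kcal/mol reflects how the differences scatter, not how accurate the continuum model is. Held against that rule, this pair's difference changes by 0.4 kcal/mol, within the rule's 1.5 kcal/mol; the ranking is the same both times: the cyclopropyl member lies lower in the gas phase and in the conductor-like model of toluene.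

How often such an estimate holds was counted on some computed cases of the class; for further cases it may hold less often.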